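Read from the drawn structures, the reactant `Cc1c[nH:8][c:2](N)[cH:6]1` is a five-membered ring with one nitrogen atom, N8, which carries a hydrogen. C2 sits between N8 and C6 and bears an amino group. C6 carries the hydrogen H6, and its other ring neighbour holds a methyl group. The remaining ring carbon, bonded to N8, carries only a hydrogen.

In the product `CC1=[C-:6][C@@H:2](N)[NH:8][CH+]1` the former H6 stands on C2. The bond C2-H6 forms and the bond C6-H6 breaks, so the step is the passage of one hydrogen between two neighbouring ring carbons. C2 ends with four single bonds: to N8, to C6, to the amino nitrogen and to the former H6. As drawn, C6 is left with a formal negative charge, and the ring carbon next to N8 on the far side carries a formal positive charge. The methyl and amino groups keep their places throughout.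

At the saddle point C2, C6 and H6 form a three-membered ring of reacting atoms, while N8 lies outside that ring, attached to C2.

The saddle point and the minima on both sides of it were optimised at B3LYP-D3(BJ)/def2-SVP; every other level enters as a single point on those geometries. Two questions are open. How high is the barrier for moving H6 from C6 to C2, given that the product is drawn with separated charges? And by how much does the number differ when the same stationary points are evaluated at another level? For what comes next, energies are given in electronic energy at B3LYP-D3(BJ)/def2-SVP in the gas phase, unless something else is named, and a barrier is counted from the minimum at the reactant end of the path.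

For the climb to the saddle point, on the geometries optimised at B3LYP-D3(BJ)/def2-SVP, the saddle point's and those of the minima on both sides, the barrier in electronic energy above the minimum at the reactant end of the path in the gas phase comes to 75.3 kcal/mol at B3LYP-D3(BJ)/def2-SVP, 75.2 kcal/mol at B3LYP/def2-SVP, 74.5 kcal/mol at M06-2X/def2-TZVP and 71.8 kcal/mol at ωB97M-V/def2-TZVP.

The reaction energy is a separate matter. The geometry's own level yields a reaction energy of 68.9 kcal/mol in electronic energy between the minima at the two ends of the path at B3LYP-D3(BJ)/def2-SVP in the gas phase. Leaving out the dispersion term gives a reaction energy of 69.0 kcal/mol in electronic energy between the minima at the two ends of the path at B3LYP/def2-SVP//B3LYP-D3(BJ)/def2-SVP in the gas phase. The next level has a reaction energy of 68.7 kcal/mol in electronic energy between the minima at the two ends of the path at M06-2X/def2-TZVP//B3LYP-D3(BJ)/def2-SVP in the gas phase. The final single points return a reaction energy of 65.5 kcal/mol in electronic energy between the minima at the two ends of the path at ωB97M-V/def2-TZVP//B3LYP-D3(BJ)/def2-SVP in the gas phase.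

The shifts of the barrier against the geometry's own level come next, in the same order of levels. As for the dispersion term, at B3LYP-D3(BJ)/def2-SVP, in electronic energy, the D3(BJ) dispersion term moves the barrier, counted from the minimum at the reactant end of the path, by 0.0 kcal/mol, which counts as about the same. For the second comparison, set against B3LYP-D3(BJ)/def2-SVP, M06-2X/def2-TZVP//B3LYP-D3(BJ)/def2-SVP moves the barrier, counted from the minimum at the reactant end of the path, by 0.8 kcal/mol, which counts as about the same, both in electronic energy in the gas phase. What is shown concerns these levels and this one saddle point only, and for the remaining level, set against B3LYP-D3(BJ)/def2-SVP, ωB97M-V/def2-TZVP//B3LYP-D3(BJ)/def2-SVP lowers the barrier, counted from the minimum at the reactant end of the path, by 3.4 kcal/mol, both in electronic energy in the gas phase.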